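The question is how high the barrier of `COC[NH2+:8][BH3-:5].CCC[N:3]=[CH2:7]>>COC[NH:8][BH2:5].CCC[NH:3][CH3:7]` stands and what that figure depends on.

In `COC[NH2+:8][BH3-:5]`, N8 bears a formal positive charge, a methoxymethyl group and two hydrogens, H8 among them. B5, next to it, bears a formal negative charge and three hydrogens, H5 among them. In `CCC[N:3]=[CH2:7]`, N3 carries a propyl group and C7 is a methylene end, joined to N3 by a double bond. As drawn, H8-N3 and H5-C7 form, H8-N8 and B5-H5 break, and C7-N3 drops to a single bond. As drawn, from left to right, this step is a transfer of two hydrogens from an amine borane to an imine.

The forecaster reasoned that the two partners were polarized the right way for a cyclic transition state. It thought that the oxygen would make the proton on N8 more acidic and the hydrogens on B5 less hydridic. It judged that C7 was open and that N3 was basic enough to take up a hydrogen. It expected the cyclic arrangement to relieve charge separation as it developed. It also expected pi donation from nitrogen to boron to stabilize the product that holds B5 and N8. The forecaster reasoned that the new single bonds to hydrogen should outweigh the lost B5-H5 and H8-N8 bonds, and the step should run downhill.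

The setting, unless another is named: electronic energy, ωB97M-V/def2-TZVP//B3LYP-D3(BJ)/def2-SVP, the gas phase, with a barrier measured from the separated molecules. The calculation places the saddle point at a barrier of 12.4 kcal/mol above the separated molecules, in electronic energy at ωB97M-V/def2-TZVP//B3LYP-D3(BJ)/def2-SVP in the gas phase. The blind forecast of 22.0 kcal/mol for the barrier in electronic energy above the separated molecules at ωB97M-V/def2-TZVP//B3LYP-D3(BJ)/def2-SVP in the gas phase proved 9.6 kcal/mol too high.

The second zero is the complex that the partners form. Measured from it, the same saddle point carries a barrier of 22.4 kcal/mol above the complex of the two partners, in electronic energy at ωB97M-V/def2-TZVP//B3LYP-D3(BJ)/def2-SVP in the gas phase. The gap between the two zeros has a figure of its own. Counted from the complex of the two partners the barrier in electronic energy at B3LYP-D3(BJ)/def2-SVP in the gas phase is 14.2 kcal/mol higher than counted from the separated molecules. One caution: in a basis of this size each partner borrows the other's basis functions once the two are close, which lowers the complex and the transition state by a few kcal/mol against the separated molecules (basis-set superposition).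

Next comes the level of theory. One set of structures, the saddle point and the minima on both sides as optimised at B3LYP-D3(BJ)/def2-SVP, gives a barrier in electronic energy above the separated molecules in the gas phase of 2.9 kcal/mol at B3LYP-D3(BJ)/def2-SVP, 5.6 kcal/mol at B3LYP-D3(BJ)/6-31G(d), 5.4 kcal/mol at PBE0-D3(BJ)/def2-TZVP, 9.0 kcal/mol at ωB97X-D/6-311+G(d,p) and 12.4 kcal/mol at ωB97M-V/def2-TZVP. Each of these can be set beside the geometry's own level. First, set against B3LYP-D3(BJ)/def2-SVP, B3LYP-D3(BJ)/6-31G(d)//B3LYP-D3(BJ)/def2-SVP raises the barrier, counted from the separated molecules, by 2.7 kcal/mol; both barriers are in electronic energy in the gas phase. Then, set against B3LYP-D3(BJ)/def2-SVP, PBE0-D3(BJ)/def2-TZVP//B3LYP-D3(BJ)/def2-SVP raises the barrier, counted from the separated molecules, by 2.5 kcal/mol; both barriers are in electronic energy in the gas phase. Finally, set against B3LYP-D3(BJ)/def2-SVP, ωB97X-D/6-311+G(d,p)//B3LYP-D3(BJ)/def2-SVP raises the barrier, counted from the separated molecules, by 6.1 kcal/mol; both barriers are in electronic energy in the gas phase.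

Continuum solvent comes last. The barrier, counted from the separated molecules, rises by 7.9 kcal/mol on the way from the gas phase into a conductor-like polarizable continuum model of acetonitrile, at B3LYP-D3(BJ)/def2-SVP, in electronic energy. Likewise, the barrier, counted from the separated molecules, rises by 8.1 kcal/mol on the way from the gas phase into the SMD (solvation model based on density) continuum model of acetonitrile, at B3LYP-D3(BJ)/def2-SVP, in electronic energy. For the other solvent, the barrier, counted from the separated molecules, rises by 4.4 kcal/mol on the way from the gas phase into a conductor-like polarizable continuum model of toluene, at B3LYP-D3(BJ)/def2-SVP, in electronic energy. Its second model completes the set: the barrier, counted from the separated molecules, rises by 3.9 kcal/mol on the way from the gas phase into the SMD (solvation model based on density) continuum model of toluene, at B3LYP-D3(BJ)/def2-SVP, in electronic energy.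

What remains is where the step leads. The path ends in a -24.0 kcal/mol reaction energy between the minima at the two ends of the path, in electronic energy at ωB97M-V/def2-TZVP//B3LYP-D3(BJ)/def2-SVP in the gas phase. The path also shows a -23.7 kcal/mol reaction energy between the minima at the two ends of the path, in electronic energy at B3LYP-D3(BJ)/def2-SVP in the gas phase. The two sides yield a -30.0 kcal/mol reaction energy between the separate, relaxed molecules of the two sides, in electronic energy at ωB97M-V/def2-TZVP//B3LYP-D3(BJ)/def2-SVP in the gas phase. The blind forecast of -26.0 kcal/mol for the reaction energy in electronic energy between the separate, relaxed molecules of the two sides at ωB97M-V/def2-TZVP//B3LYP-D3(BJ)/def2-SVP in the gas phase proved 4.0 kcal/mol too high.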